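The question: how high is the barrier of the step `[H]/N=[C:4](/[C:5](=C)/[N:1]=[CH:6]/O)[NH2:7]>>N=[C:4]=[NH:7].C=[C:5]=[N:1][CH2:6]O`, and what does its transition state look like?

The forecaster could see the structures, the bonds that change, the level and the medium, but it could see no number of the calculation. In the reactant, C4 carries a doubly bonded nitrogen and the amino nitrogen N7, and H7 is the hydrogen on N7 that moves. C4 is joined by a single bond to C5, which bears a methylene end and N1. N1 is doubly bonded to C6, and C6 carries a hydroxyl group. As drawn, C6-H7 forms, while N7-H7 and C4-C5 break. C4-N7 rises to a double bond, C5-N1 rises to a double bond, and C6-N1 drops to a single bond. The reacting atoms H7, N7, C4, C5, N1 and C6 form a ring of six atoms at the transition state.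

The forecaster pictured one concerted retro-ene fragmentation, with H7 passing from N7 to C6 and C4-C5 breaking in the same motion. It reasoned that the two cumulated fragments would cost energy relative to the conjugated reactant. It concluded that the step should be clearly endothermic. It expected that endothermic character to push the transition state toward the product side. The forecaster judged that a late saddle point should result, with C4-C5 far on in breaking and H7 close to C6. The forecaster assumed that cutting a carbon-carbon single bond to give two cumulated products would demand a barrier on the scale of other thermal retro-ene processes. It expected the endothermic balance to raise that barrier somewhat. The forecaster thought the hydroxyl group on C6 would do little to help the transfer of hydrogen. It reasoned that the polar N7-H7 bond would ease the transfer slightly, and it argued that the lone pair left on N7 would feed the new pi system at once.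

Now to the calculated path, with its height as the opening item. Barriers are counted from the minimum at the reactant end of the path; unless something else is named they are given in electronic energy, in the gas phase, at M06-2X/def2-TZVP//B3LYP-D3(BJ)/def2-SVP. The path has a single stage. For the whole step the calculation has a reaction energy in electronic energy between the minima at the two ends of the path at M06-2X/def2-TZVP//B3LYP-D3(BJ)/def2-SVP in the gas phase that comes to 33.4 kcal/mol. The climb comes out as a barrier of 89.3 kcal/mol in electronic energy above the minimum at the reactant end of the path at M06-2X/def2-TZVP//B3LYP-D3(BJ)/def2-SVP in the gas phase. The blind forecast of 46.0 kcal/mol for the barrier in electronic energy above the minimum at the reactant end of the path at M06-2X/def2-TZVP//B3LYP-D3(BJ)/def2-SVP in the gas phase lies 43.3 kcal/mol under the calculated value.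

The geometry is the next item. The carbon skeleton begins with a C4-C5 distance of 1.51 Å at the reactant end of the path, and the moving hydrogen begins with an N7-H7 distance of 1.01 Å. The stretched carbon-carbon bond then stands at a C4-C5 distance of 2.21 Å at the transition state. The forecast of 2.20 Å for C4-C5 is 0.01 Å shorter than the calculated value and counts as a hit. On the arrival side of the hydrogen, the optimised structure has a C6-H7 distance of 1.30 Å. The forecast of 1.30 Å for C6-H7 is exactly the calculated value and counts as a hit. The departure side shows an N7-H7 distance of 1.36 Å. The finished product has a C6-H7 distance of 1.11 Å at the product end of the path.

The motion across the saddle point comes with a single imaginary frequency of 1426i cm-1. Of the stretching of the three forming and breaking bonds in the imaginary mode, N7-H7 makes up 52%. Of the stretching of the three forming and breaking bonds in the imaginary mode, C6-H7 makes up 46%. Of the stretching of the three forming and breaking bonds in the imaginary mode, C4-C5 makes up 2%.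

By bond order is meant the Wiberg bond order in the IAO basis, by charge the IAO charge, at B3LYP-D3(BJ)/def2-SVP. The moving hydrogen carries 0.27 e on H7 at the reactant end of the path and 0.20 e on H7 at the transition state. Its new partner carries 0.25 e on C6 at the reactant end of the path and 0.08 e on C6 at the transition state. Its old partner carries -0.49 e on N7 at the reactant end of the path and -0.42 e on N7 at the transition state.

The bonds that form and break stand at a bond order of 0.49 for C6-H7, a bond order of 0.39 for N7-H7 and a bond order of 0.29 for C4-C5. The bond order of C4-C5 at the transition state, 0.29, is smaller than that of N7-H7, 0.39. The bonds that change in order stand at a bond order of 1.60 for C4-N7 at the transition state, a bond order of 1.66 for C5-N1 and a bond order of 1.23 for C6-N1. C6-H7 has made 52% of its change in bond order. N7-H7 has made 55% of its change in bond order. C4-C5 has made 70% of its change in bond order. The three forming and breaking bonds have made 59% of their change in bond order on average, with a synchronicity of 0.91 at the transition state. On the position of the saddle point along the path, the blind forecast that the transition state would be late does not hold: the saddle point is central.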